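How far apart do the two reacting carbons stand at the transition state of the step `c1(c(sc(c1C#N)SC(C)C)C(=O)OCC)-c1[c:1]c(c(c(c1)O)O)OC[CH:2]=[CH2:3]>>O(C(=O)c1sc(SC(C)C)c(C#N)c1-c1[c:1]2c(OC[CH:2][CH2:3]2)c(c(c1)O)O)CC`? The drawing shows an attack of an aryl radical on an allyl group that closes a six-membered ring. In the reactant, C1 is the ring carbon that carries the unpaired electron and no hydrogen. Its two ring neighbours bear the oxygen of the allyl ether and a thiophene ring; that thiophene ring holds an ethyl ester group, a cyano group and an isopropylsulfanyl group, and two hydroxyl groups stand on the benzene ring. The double bond of the allyl group lies between C2 and the terminal carbon C3. As drawn, C3-C1 forms and no bond breaks; C3-C2 falls to a single bond, and C2 carries the unpaired electron in the product. Does C3-C2 differ in length between reactant and transition state? The allyl double bond has C3-C2 at 1.32 Å at the path's reactant end. Next comes C3-C1 measuring 2.35 Å in the transition state, beside C3-C2 of length 1.34 Å at the saddle. The closed ring has C3-C1 at 1.51 Å at the path's product end and C3-C2 measuring 1.48 Å at the path's end. How high is the barrier, and where does the step come out in energy? For the energies, numbers mean gas-phase free energy (low modes treated after Grimme, 298 K, 1 atm), measured from the minimum at the start of the path. Both energies and geometries were computed with OrbMol v2, which is a neural network potential. The ring closure has a barrier of 5.7 kcal/mol. Its balance comes to a -39.7 kcal/mol reaction energy between the minima at either end. The path started from a single initial conformer. The potential approximates ωB97M-V with def2-TZVPD.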